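Notes to self on what "the barrier" means for this cycloaddition. Start with the drawn structures. The diene is `CC[C:2]1=[CH:6][CH:4]=[CH:9]C1`, a five-membered ring; C2 carries the ethyl group, C9 carries only a hydrogen, and both are joined to the saturated ring carbon. The other molecule is `N#C[C:3]#[C:5]C#N`, where C3 and C5 each bear a cyano group. The new bonds are C2-C3 and C9-C5. C6-C4 rises to a double bond, C2-C6 and C4-C9 each drop to a single bond, and C3-C5 drops from a triple to a double bond. The product is `CC[C@]12C=C[C@H](C1)C(C#N)=C2C#N`, with the saturated carbon as the bridge.

The forecaster reasoned that the ring already fixes the diene in the shape needed for the addition, so that no cost for turning into it would be paid. It reasoned that the alkyl group should help the diene along and that the two cyano groups should make the alkyne a very willing partner. The ethyl group on C2 was expected to get in the way only slightly. The barrier should therefore be small for a cycloaddition. For the reaction energy the forecaster argued that trading pi bonds for two sigma bonds should release a lot of energy, and it thought that the bridged skeleton would take some of that back.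

Convention before any energy: barriers are counted from the separated molecules; unless something else is named they are given in electronic energy, in the gas phase, at ωB97M-V/def2-TZVP//B3LYP-D3(BJ)/def2-SVP. For the saddle point, whose reacting atoms form a ring of six, the calculation gives a barrier of 8.4 kcal/mol in electronic energy above the separated molecules at ωB97M-V/def2-TZVP//B3LYP-D3(BJ)/def2-SVP in the gas phase. On this height, the blind forecast of 10.0 kcal/mol for the barrier in electronic energy above the separated molecules at ωB97M-V/def2-TZVP//B3LYP-D3(BJ)/def2-SVP in the gas phase came out 1.6 kcal/mol too high, which counts as a hit. The energy of the whole step: the blind forecast of -45.0 kcal/mol for the reaction energy in electronic energy between the separate, relaxed molecules of the two sides at ωB97M-V/def2-TZVP//B3LYP-D3(BJ)/def2-SVP in the gas phase came out 1.0 kcal/mol too high, which counts as a hit.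

Now the kind of energy, going through them in turn. Going from electronic energy to electronic energy with zero-point energy at B3LYP-D3(BJ)/def2-SVP in the gas phase raises the barrier, counted from the separated molecules, by 1.2 kcal/mol. For the enthalpy, going from electronic energy to enthalpy at B3LYP-D3(BJ)/def2-SVP in the gas phase moves the barrier, counted from the separated molecules, by 0.6 kcal/mol, which counts as about the same. The free energy comes next: going from electronic energy to free energy (harmonic, 1 atm) at B3LYP-D3(BJ)/def2-SVP in the gas phase raises the barrier, counted from the separated molecules, by 12.2 kcal/mol. With the other treatment of the low modes, going from electronic energy to free energy (low modes after Grimme, 1 atm) at B3LYP-D3(BJ)/def2-SVP in the gas phase raises the barrier, counted from the separated molecules, by 12.7 kcal/mol. The standard state of a free energy for dissolved species is a concentration of one mole per litre for every species, where the usual gas-phase convention takes one atmosphere of pressure. With that standard state the computed result is a barrier of 18.7 kcal/mol in free energy (harmonic, 1 M) above the separated molecules at ωB97M-V/def2-TZVP//B3LYP-D3(BJ)/def2-SVP in the gas phase.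

Then the starting point of the count. The two partners form a complex on the way in, and counting from it the same saddle point has a barrier of 13.7 kcal/mol in electronic energy above the complex of the two partners at ωB97M-V/def2-TZVP//B3LYP-D3(BJ)/def2-SVP in the gas phase. At the level of the geometry, counted from the complex of the two partners the barrier in electronic energy at B3LYP-D3(BJ)/def2-SVP in the gas phase is 7.7 kcal/mol higher than counted from the separated molecules. One caution: in a basis of this size each partner borrows the other's basis functions once the two are close, which lowers the complex and the transition state by a few kcal/mol against the separated molecules (basis-set superposition).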